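Which bonds have to be made and which broken in `c1csc([C:4]#[N+:1][O-:7])c1.CS(=O)(=O)[C:6](C)=[CH2:5]>>CS(=O)(=O)[C@:6]1(C)[C:4](c2cccs2)=[N:1][O:7][CH2:5]1`? Two bonds must form, C4-C6 and O7-C5, and neither partner loses a bond outright. C6-C5 drops to a single bond, and C4-N1, drawn triple on the left, is drawn double on the right. The product carries a five-membered ring of C4, N1, O7, C5 and C6, with the thiophene ring on C4 and the methyl and methylsulfonyl groups on C6.

The step drawn here, read from left to right, is a 1,3-dipolar cycloaddition of a nitrile oxide to an alkene.

How high is the climb to the saddle point? And before any figure is trusted, what has to be known about it: counted from where, in which kind of energy, by which method?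

Here the level is ωB97M-V/def2-TZVP//B3LYP-D3(BJ)/def2-SVP in the gas phase, energies are told in electronic energy and a barrier is measured from the separated molecules, save where something else is named. On that footing, the calculation gives a barrier that comes to 10.7 kcal/mol in electronic energy above the separated molecules at ωB97M-V/def2-TZVP//B3LYP-D3(BJ)/def2-SVP in the gas phase.

What becomes of this figure when the vibrations enter? The first correction yields a barrier that comes to 11.6 kcal/mol in electronic energy with zero-point energy above the separated molecules at ωB97M-V/def2-TZVP//B3LYP-D3(BJ)/def2-SVP in the gas phase. Turning to enthalpy, one finds a barrier that comes to 11.1 kcal/mol in enthalpy above the separated molecules at ωB97M-V/def2-TZVP//B3LYP-D3(BJ)/def2-SVP in the gas phase. Free energy in its plain form brings a barrier that comes to 25.1 kcal/mol in free energy (harmonic, 1 atm) above the separated molecules at ωB97M-V/def2-TZVP//B3LYP-D3(BJ)/def2-SVP in the gas phase.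

The soft vibrations call for a further question. The treatment of low modes after Grimme places each vibration's entropy between that of a harmonic oscillator and that of a free rotor, the softer the vibration the closer to the rotor, while zero-point energy and enthalpy stay harmonic. With it, the saddle point has a barrier that comes to 25.8 kcal/mol in free energy (low modes after Grimme, 1 atm) above the separated molecules at ωB97M-V/def2-TZVP//B3LYP-D3(BJ)/def2-SVP in the gas phase.

Does the standard state matter too? The harmonic treatment now yields a barrier that comes to 23.2 kcal/mol in free energy (harmonic, 1 M) above the separated molecules at ωB97M-V/def2-TZVP//B3LYP-D3(BJ)/def2-SVP in the gas phase. Its counterpart for the low modes yields a barrier that comes to 23.9 kcal/mol in free energy (low modes after Grimme, 1 M) above the separated molecules at ωB97M-V/def2-TZVP//B3LYP-D3(BJ)/def2-SVP in the gas phase.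

One doubt remains: what does the method itself contribute, with the structures held fixed? Keeping the structures of the saddle point and of the minima on both sides as B3LYP-D3(BJ)/def2-SVP gave them, the barrier in electronic energy above the separated molecules in the gas phase is 3.8 kcal/mol at B3LYP-D3(BJ)/def2-SVP, 16.3 kcal/mol at B3LYP/6-31G(d), 14.5 kcal/mol at M06-2X/def2-TZVP, 4.6 kcal/mol at PBE0-D3(BJ)/def2-SVP and 10.7 kcal/mol at ωB97M-V/def2-TZVP.

How does each of these stand against the level that made the geometries? Set against B3LYP-D3(BJ)/def2-SVP, B3LYP/6-31G(d)//B3LYP-D3(BJ)/def2-SVP raises the barrier, counted from the separated molecules, by 12.5 kcal/mol; both barriers are in electronic energy in the gas phase. For the second method, set against B3LYP-D3(BJ)/def2-SVP, M06-2X/def2-TZVP//B3LYP-D3(BJ)/def2-SVP raises the barrier, counted from the separated molecules, by 10.7 kcal/mol; both barriers are in electronic energy in the gas phase. For the third, set against B3LYP-D3(BJ)/def2-SVP, PBE0-D3(BJ)/def2-SVP//B3LYP-D3(BJ)/def2-SVP moves the barrier, counted from the separated molecules, by 0.8 kcal/mol: the two values count as about the same; both barriers are in electronic energy in the gas phase.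

Where does the step lead, once the ring is closed?

The step shows a -31.7 kcal/mol reaction energy in electronic energy between the minima at the two ends of the path at B3LYP-D3(BJ)/def2-SVP in the gas phase.

The path has a -39.4 kcal/mol reaction energy in electronic energy between the minima at the two ends of the path at ωB97M-V/def2-TZVP//B3LYP-D3(BJ)/def2-SVP in the gas phase.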